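The forecaster judged the chlorine-bearing ring of the substrate to be strongly electrophilic as soon as it saw the structures. They are drawn as `n1c2c(N(S(N=C2N)(=O)=O)CC)nc(-c2ccc(Cl)cc2)[c:5]1[Cl:8].c1cc(F)cc[c:4]1[O-:3]>>n1c([c:5](nc2C(N)=NS(=O)(=O)N(c21)CC)[O:3][c:4]1ccc(F)cc1)-c1ccc(cc1)Cl.[Cl-:8]`. The change drawn is an attack by an anionic nucleophile on an aromatic carbon that carries a halogen. C5 bears Cl8, and O3 of the 4-fluorophenoxide must bond to it, so C5-O3 forms and C5-Cl8 breaks.

The forecaster reasoned that a ring nitrogen beside C5 could take up negative charge. It argued that the second ring nitrogen, the sulfonyl group and the amidine carbon would deplete the ring further. The para fluorine should weaken the 4-fluorophenoxide only slightly, and it would remain a bare anion in the gas phase. The two partners should bind each other strongly with the oxygen over the ring. The forecaster reasoned that part of this binding must be given up to reach C5. It concluded that some barrier would remain even though the overall step should be favourable. Chloride was thought to be a good leaving group. The forecaster pictured the transition state as an adduct with a carbon-oxygen bond that would be well formed but long. The C5-Cl8 bond should stretch as the leaving group departs and charge builds on the ring. The forecaster inferred that the activated ring and easy loss of chloride would place the two distances at similar values.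

For the energies, the zero is the partners' complex, in gas-phase electronic energy. The source of both geometries and energies is the neural network potential OrbMol v2. Formation of the products comes with a reaction energy of -23.0 kcal/mol, from the first minimum to the last, where the products stay together as one complex. The step itself carries a barrier of 14.0 kcal/mol. The blind forecast of 11.0 kcal/mol for the barrier lies 3.0 kcal/mol under the calculated value. Only one starting arrangement and conformer of the partners was followed.

Wiberg bond orders and charges are those of GFN2-xTB. Two lengths frame the change in geometry: C5-Cl8 measuring 1.74 Å in the path's first minimum and C5-O3 measuring 1.36 Å at the path's product end. The changing bonds carry a bond order of 0.51 for C5-O3 at the transition state, a bond order of 0.89 for C5-Cl8 and a bond order of 1.16 for C4-O3. The computation shows C5-O3 measuring 1.76 Å at the saddle point. The forecast of 1.90 Å for C5-O3 is 0.14 Å longer than the calculated value. For the bond to chlorine, the optimised structure shows C5-Cl8 of length 1.80 Å at the transition state. The guess of 1.95 Å for C5-Cl8 is 0.15 Å longer than the calculated value. The potential imitates ωB97M-V in def2-TZVPD. A shift fitted to DFT on like steps lowered the energy of the saddle point by three tenths of a kcal/mol.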